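Follow the step below along its path from the reactant end to the product end, and state how high its barrier is and where its transition state lies.

The reaction as drawn is `CC(=O)/[CH:7]=[N+:5](\C)[CH2-:4].C[CH:2]=[CH2:6]>>CC(=O)[C@H:7]1[N:5](C)[CH2:4][CH2:6][C@H:2]1C`. As drawn, from left to right, this step is a 1,3-dipolar cycloaddition of an azomethine ylide to an alkene.

At the reactant end the two molecules are drawn apart, and every bond stands as on the left of the arrow. One molecule is `CC(=O)/[CH:7]=[N+:5](\C)[CH2-:4]`. Its middle atom N5 carries a positive formal charge and a methyl group. N5 is joined to C7 by a double bond and to C4 by a single bond, and C4 is a methylene end with a negative formal charge. C7 carries one hydrogen and an acetyl group, whose carbonyl takes no part in the bond changes as drawn. The other molecule is `C[CH:2]=[CH2:6]`, in which C2 and C6 are joined by a double bond. C2 carries a methyl group and one hydrogen, and C6 is a terminal methylene carbon.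

Comparing the two sides of the arrow, C7 must bond to C2 and C4 must bond to C6. C7-C2 and C4-C6 are the two new bonds, and C2-C6 and N5-C7 each drop to a single bond. The drawn product `CC(=O)[C@@H]1[C@H](C)CCN1C` contains a five-membered ring of four carbons and one nitrogen, with a methyl group on the nitrogen and with an acetyl group and a methyl group on neighbouring ring carbons. The transition state of this path is endo, with the methyl group on the alkene as the reference group, and has the acetyl carbonyl s-cis to the reacting N5-C7 double bond.

Energies are given in electronic energy at B3LYP-D3(BJ)/def2-SVP in the gas phase and a barrier is counted from the complex of the two partners, unless something else is named. By bond order is meant the Wiberg bond order in the IAO basis, by charge the IAO charge.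

Where on the path does the transition state lie? 39% of the stretch of the path in which the bonds change lies before the transition state. The atoms to look at there are C7 and C2, then C4 and C6. The point at 39% of the stretch of the path in which the bonds change has an electronic energy at B3LYP-D3(BJ)/def2-SVP in the gas phase of 7.9 kcal/mol above the complex of the two partners, with 2.53 Å for C7-C2 (bond order 0.24), 2.20 Å for C4-C6 (0.39).

How high is the barrier? The calculation gives a barrier of 7.9 kcal/mol at B3LYP-D3(BJ)/def2-SVP in the gas phase, in electronic energy, above the complex of the two partners. Beside it stands a barrier of 10.6 kcal/mol at ωB97M-V/def2-TZVP//B3LYP-D3(BJ)/def2-SVP in the gas phase, in electronic energy, above the complex of the two partners.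

How far have the two forming bonds come at the transition state? The two forming bonds have made 31% of their change in bond order at the transition state, on average: by that measure (under 40% early, over 60% late) it is early; where it lies on the way, in per cent of the stretch, is another measure. Along the path the bonds change in one stage.

Then C7-C2 and C4-C6 are again the bonds to look at. The point at 98% of the stretch of the path in which the bonds change has an electronic energy at B3LYP-D3(BJ)/def2-SVP in the gas phase of 28.1 kcal/mol below the complex of the two partners, with 1.79 Å for C7-C2 (bond order 0.83), 1.57 Å for C4-C6 (0.97). The point at 98% of that stretch is not the path's end: its energy stands 10.3 kcal/mol above the minimum at the product end of the path. The step has a reaction energy of -38.4 kcal/mol at B3LYP-D3(BJ)/def2-SVP in the gas phase, in electronic energy, between the minima at the two ends of the path. This step's reaction energy is better taken from ωB97M-V/def2-TZVP, which on the same geometries gives -47.0 kcal/mol.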